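Start from what sits on the reacting atoms in `N#CC[N:3]=[N+:4]=[N-:2].c1csc([C:6]#[CH:8])c1>>N#CC[n:3]1[n:4][n:2][cH:8][c:6]1-c1cccs1`. The step drawn here, read from left to right, is a 1,3-dipolar cycloaddition of an azide to an alkyne.

The azide is a short molecule: a cyano group on a methylene carbon, and that methylene carbon bonded to N3, one end of the chain of three nitrogens. N3 is joined to N4, which carries the formal plus charge, and N4 is joined to N2, the open end of the chain, which carries the formal minus charge and has no group on it. The chain is drawn with two double bonds, N3-N4 and N4-N2. The partner is a terminal alkyne on a thiophene. C6 is bonded directly to a ring carbon of the thiophene, the ring carbon that stands beside sulfur, and C8 at the open end carries only its hydrogen. C6-C8 is drawn as a triple bond. The nitrogen with a group on it and the alkyne carbon with a group on it are thus the pair that the drawing links. Two bonds form: N3-C6 and N2-C8. Nothing leaves, and every atom of both molecules is there on the right-hand side. N3-N4, N4-N2 and C6-C8 remain as bonds, and each is drawn there as a bond of the new ring. That new ring is a triazole, with no formal charges on it. N3 now bears the cyanomethyl group, C6 the thiophene and C8 its hydrogen, while N4 and N2 carry nothing beyond the ring.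

On geometries from B3LYP-D3(BJ)/def2-SVP throughout: electronic energies in the gas phase, with barriers from the separated molecules. This step's barrier is 20.9 kcal/mol at M06-2X/def2-TZVP and 18.0 kcal/mol at ωB97M-V/def2-TZVP: it moves by -2.9 kcal/mol. The class's own record, 125 steps computed alike: a median move of -2.7 kcal/mol, eight of ten from -3.2 kcal/mol to -2.3 kcal/mol: this step lies inside that span. What to allow for on a next step of this class computed alike: 0.5 kcal/mol around the barrier at M06-2X/def2-TZVP with the class's median added, as in eight of ten or more of these steps. For this step too the sum came within the allowance: 18.2 kcal/mol, 0.2 kcal/mol from its barrier at ωB97M-V/def2-TZVP.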